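`CC(=O)[C:1](N)([NH2:7])[CH2:3][CH2:6][CH3:2]`

We begin with the ring of six atoms at the saddle point, which we take around the board as N7, H7, C2, C6, C3 and C1. All six bonds that change lie along this ring. The step as drawn is `CC(=O)[C:1](N)([NH2:7])[CH2:3][CH2:6][CH3:2]>>[H]/[N:7]=[C:1](\N)C(C)=O.[CH2:6]=[CH2:3].[CH4:2]`.

Let us read the left side. C1 carries two amino groups, an acetyl group and a propyl chain, and that chain runs C3, C6, C2 outward from C1. N7 is one of the two amino nitrogens, and H7 is one of its hydrogens.

Now the right side, where one molecule has become three. N7-H7 breaks and C2-H7 forms, which places H7 on the end carbon of the chain. C6-C2 breaks, and C2 leaves as methane. C1-C3 breaks as well. C3-C6 rises to a double bond, giving ethene, and C1-N7 rises to a double bond in the fragment that keeps the acetyl group.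

So we have two questions for the calculation. How high is this saddle point, and what does the step cost between its ends? Then a third: how far do those numbers differ from level to level?

The saddle point and the minima on both sides are optimised at B3LYP-D3(BJ)/def2-SVP, and every other level here is a single point on those optimised structures. The level is B3LYP-D3(BJ)/def2-SVP in the gas phase and the energies are given in electronic energy, unless something else is named; a barrier is counted from the minimum at the reactant end of the path. For this step the calculation gives a barrier of 85.6 kcal/mol in electronic energy above the minimum at the reactant end of the path at B3LYP-D3(BJ)/def2-SVP in the gas phase. Between its ends the step carries a 22.6 kcal/mol reaction energy in electronic energy between the minima at the two ends of the path at B3LYP-D3(BJ)/def2-SVP in the gas phase.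

We keep the structures as they stand and turn to the next level on the board. Here we write down a barrier of 86.7 kcal/mol in electronic energy above the minimum at the reactant end of the path at B3LYP/def2-SVP//B3LYP-D3(BJ)/def2-SVP in the gas phase. Beside it goes an 18.5 kcal/mol reaction energy in electronic energy between the minima at the two ends of the path at B3LYP/def2-SVP//B3LYP-D3(BJ)/def2-SVP in the gas phase.

Two more levels remain. The calculation now has a barrier of 97.3 kcal/mol in electronic energy above the minimum at the reactant end of the path at M06-2X/def2-TZVP//B3LYP-D3(BJ)/def2-SVP in the gas phase. The ends of the step stand at a 25.9 kcal/mol reaction energy in electronic energy between the minima at the two ends of the path at M06-2X/def2-TZVP//B3LYP-D3(BJ)/def2-SVP in the gas phase. Going from B3LYP-D3(BJ)/def2-SVP to M06-2X/def2-TZVP//B3LYP-D3(BJ)/def2-SVP, in electronic energy in the gas phase, raises the barrier, counted from the minimum at the reactant end of the path, by 11.7 kcal/mol.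

One level is left. On the board goes a barrier of 99.6 kcal/mol in electronic energy above the minimum at the reactant end of the path at ωB97M-V/def2-TZVP//B3LYP-D3(BJ)/def2-SVP in the gas phase. Next to it we note a 25.8 kcal/mol reaction energy in electronic energy between the minima at the two ends of the path at ωB97M-V/def2-TZVP//B3LYP-D3(BJ)/def2-SVP in the gas phase. Going from B3LYP-D3(BJ)/def2-SVP to ωB97M-V/def2-TZVP//B3LYP-D3(BJ)/def2-SVP, in electronic energy in the gas phase, raises the barrier, counted from the minimum at the reactant end of the path, by 14.0 kcal/mol.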